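Start with what hangs on the reacting atoms in `C/[CH:7]=[CH:5]\[CH:8]=[O:9].CO/[CH:4]=[CH:6]\C>>CO[C@@H:4]1[O:9][CH:8]=[CH:5][C@@H:7](C)[C@@H:6]1C`. In the aldehyde partner, O9 is double-bonded to C8, C8 is joined to C5, and C5 is double-bonded to C7, which carries a methyl group. In the other partner, C4 carries a methoxy group and is double-bonded to C6, which carries the second methyl group. Two bonds form, C7-C6 and O9-C4. C5-C8 rises to a double bond, and C7-C5, C8-O9 and C6-C4 each drop to a single bond. The product has a six-membered ring with one oxygen in it, and the methoxy group stands on the ring carbon next to that oxygen.

The step drawn here, read from left to right, is a hetero-Diels-Alder reaction of a heterodiene with an alkene.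

The forecaster expected the methoxy oxygen on C4 to push electron density onto C6. It reasoned that C7 would be the most electrophilic end of the aldehyde partner. Bond C7-C6 should form first, and O9-C4 should lag because the aldehyde oxygen would be only a moderate nucleophile. The forecaster judged the interaction too weak to split the step, so a single stage through one saddle point should result. The forecaster reasoned that the step would have no Lewis acid to help it and that the methyl groups on C7 and C6 would add to the barrier. The forecaster concluded that an advanced carbon-carbon bond and a long oxygen-carbon bond would average to a central transition state.

In the calculation, energies are given in electronic energy at B3LYP-D3(BJ)/def2-SVP in the gas phase and a barrier is counted from the complex of the two partners, unless something else is named. For the bonds, the bond orders are of Wiberg's kind, in the IAO basis.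

The two bonds to watch on the climb are C7-C6 and O9-C4. 24% into the stretch of the path in which the bonds change, the electronic energy at B3LYP-D3(BJ)/def2-SVP in the gas phase stands at 16.9 kcal/mol above the complex of the two partners; C7-C6 is 2.20 Å long (bond order 0.27), O9-C4 is 2.59 Å long (0.08).

Where does the transition state lie? The transition state is reached at 37% of the stretch of the path in which the bonds change. The blind forecast that the transition state would be central does not hold: judged by how far the bond changes have come at the transition state, 36% on average (under 40% early, over 60% late), the transition state is early; the per cent of the stretch says where it lies on the way, which is another measure.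

How high is that saddle point? The climb comes out as a 23.8 kcal/mol barrier in electronic energy above the complex of the two partners at ωB97M-V/def2-TZVP//B3LYP-D3(BJ)/def2-SVP in the gas phase. Beside it stands a 19.8 kcal/mol barrier in electronic energy above the complex of the two partners at B3LYP-D3(BJ)/def2-SVP in the gas phase. The blind forecast of 27.0 kcal/mol for the barrier in electronic energy above the complex of the two partners at B3LYP-D3(BJ)/def2-SVP in the gas phase lies 7.2 kcal/mol over the calculated value.

Do C7-C6 and O9-C4 change together or one after the other? The blind forecast that C7-C6 would change before O9-C4 along the path holds: along the path C7-C6 changes before O9-C4. Counted along the path, C7-C6 is half changed at 36% of the stretch of the path in which the bonds change, and O9-C4 is half changed at 68% of that stretch. For the overall shape of the path, the blind forecast that the path would run in one stage holds: the path has a single stage.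

Now look again at the same pair of atoms, C7-C6 and O9-C4, on the far side of the saddle point. 99% into the stretch of the path in which the bonds change, the electronic energy at B3LYP-D3(BJ)/def2-SVP in the gas phase stands at 11.0 kcal/mol below the complex of the two partners; C7-C6 is 1.55 Å long (bond order 0.97), O9-C4 is 1.60 Å long (0.80). At 99% of that stretch the path is not yet at its end: the energy there lies 15.1 kcal/mol above the minimum at the product end of the path. The step has a reaction energy of -26.1 kcal/mol in electronic energy between the minima at the two ends of the path at B3LYP-D3(BJ)/def2-SVP in the gas phase.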